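Two bonds have to be made in `Fc1c(F)c(F)c([N:1]=[N+:6]=[N-:7])c(F)c1F.c1coc([C:9]#[CH:5])c1>>Fc1c(F)c(F)c(-[n:1]2[n:6][n:7][c:9](-c3ccco3)[cH:5]2)c(F)c1F`: N1-C5 and N7-C9. Nothing is drawn as breaking. N1, the nitrogen that carries the ring, goes onto C5, the terminal carbon of the alkyne. N7, the terminal nitrogen of the azide, goes onto C9, the alkyne carbon that carries the furan ring. The product has a new five-membered ring.

As a synthetic chemist I read the drawing like this: the alkyne `C#Cc1ccco1` stays the same, and only the azide is swapped. One partner is `[N-:7]=[N+:6]=[N:1]c1c(F)c(F)c(F)c(F)c1F`, the other is `C=C[N:1]=[N+:6]=[N-:7]`. The one change is the group on N1, a pentafluorophenyl ring in one case and a vinyl group in the other. N1 is one of the atoms that takes a new bond, and the change sits directly on it.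

What does that swap do to the barrier? Does N1-C5, the bond at the changed atom, come along differently from N7-C9? And where does each reaction end up?

Now the energies. The level is ωB97M-V/def2-TZVP//B3LYP-D3(BJ)/def2-SVP in the gas phase, the energies are given in electronic energy and a barrier is counted from the separated molecules, unless something else is named. On the swap itself, going from the vinyl member to the pentafluorophenyl member lowers the barrier in electronic energy above the separated molecules at ωB97M-V/def2-TZVP//B3LYP-D3(BJ)/def2-SVP in the gas phase by 2.2 kcal/mol, from 19.3 kcal/mol to 17.1 kcal/mol.

Next come the transition states, one member at a time, beginning with the bond on the changed atom and its partner. For following the bonds, charges are IAO charges and bond orders are Wiberg bond orders in the IAO basis, at B3LYP-D3(BJ)/def2-SVP. Taking the vinyl member, N1-C5 and N7-C9 are about equally far along at the transition state of the vinyl member. Turning to the fluorinated ring, at the transition state of the pentafluorophenyl member, N7-C9 and N1-C5 are about equally far along. Set side by side, the two members are about the same in the share of its change in bond order that N1-C5 has made, the share of its change in bond order that N7-C9 has made, the charge on N1, the charge on N7, the charge on C5 and the charge on C9, all at the transition state.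

Where do the transition states stand between the starting materials and the product? In the calculation, the transition state is early in both members.

Both reactions finish with the five-membered ring closed, and the reaction energy in electronic energy between the separate, relaxed molecules of the two sides at ωB97M-V/def2-TZVP//B3LYP-D3(BJ)/def2-SVP in the gas phase for the vinyl member, -74.3 kcal/mol, is lower than that for the pentafluorophenyl member, -72.2 kcal/mol.

Finally, the two barriers once again: the barrier in electronic energy above the separated molecules at B3LYP-D3(BJ)/def2-SVP in the gas phase for the pentafluorophenyl member, 11.2 kcal/mol, is lower than that for the vinyl member, 13.3 kcal/mol.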